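Which bonds change in `COc1cccc([C:5]2=[CH:9][C@@H:6]3O[C@H:1]2[CH:7]=[CH:4]3)c1>>COc1cccc([C:5]#[CH:9])c1.o1[cH:6][cH:4][cH:7][cH:1]1`, and how high is the barrier of this step?

Two bonds have to break, C6-C9 and C1-C5, and no new bond has to be made between atoms that are unconnected in the reactant. The rest of the change lies in bond orders. C6-C4 rises to a double bond, C7-C1 rises to a double bond, C4-C7 drops to a single bond, and C5-C9 rises to a triple bond.

The structure of the reactant shows where these bonds stand. It is a bicycle whose six-membered carbocycle runs C1, C5, C9, C6, C4, C7, with one oxygen atom bridging C1 and C6. C1 and C6 are the two bridgeheads, and each bears one hydrogen. The carbocycle holds two double bonds, one between C5 and C9 and one between C4 and C7. C5 carries an aryl ring with a methoxy group meta to the point of attachment, and C9 carries a hydrogen. The two bonds that break are unlike as drawn: C1-C5 ends at the carbon with the aryl ring, C6-C9 at the carbon with the hydrogen.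

Cutting both divides the skeleton into two fragments. One holds C5 and C9 with the aryl ring, and these two carbons end up joined by a triple bond in the terminal alkyne `[CH:9]#[C:5]c1cccc(OC)c1`. The other holds the oxygen atom, which carries no label and stays bonded to C1 and C6. With C4 and C7 it makes up the five-membered ring of furan, `o1[cH:6][cH:4][cH:7][cH:1]1`. Read backwards, the equation is the addition of furan across the alkyne, with C1 bonding to C5 and C6 bonding to C9.

What does this step cost?

No structure was relaxed in a solvent: each number there rests on single points at the gas-phase geometries and is set against the gas phase; energies are electronic, at B3LYP-D3(BJ)/def2-SVP, the barrier counted from the minimum at the reactant end of the path; 0.5 kcal/mol or less counts as about the same. The calculation finds a barrier of 35.3 kcal/mol in the gas phase. The conductor-like model raises the barrier by 1.0 kcal/mol in acetonitrile and raises it by 0.6 kcal/mol in toluene. SMD raises the barrier by 1.4 kcal/mol in acetonitrile and raises it by 0.9 kcal/mol in toluene. For each solvent the two continuum models, the conductor-like one and SMD, give barriers within 0.5 kcal/mol of each other. The charges are IAO charges. The labelled atoms are the bridgehead carbons C1 and C6, the carbons C4 and C7 of the unsubstituted double bond, and the carbons C5 and C9 of the double bond bearing the aryl ring; C6-C9 and C1-C5 break there, and C6-C4, C7-C1, C5-C9 and C4-C7 change their order. The labelled atoms bear about as much charge, whatever its sign, at the transition state as at the reactant end of the path. Of every 100 steps computed alike whose labelled atoms bear about as much charge, signs aside, at the transition state, acetonitrile in the conductor-like model lowers the barrier in 47, leaves it about the same in 35 and raises it in 18: this step is one of the 18 with the higher barrier; in SMD acetonitrile raises this step's barrier.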